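I start with the drawing: `[CH:6](C)N(C)C(C1N2[C@@H]([C@@H](OC)C2=O)S(=O)(=O)CC=1COC(=O)C)=O.COC([CH:1]=[CH2:7])=O>>O(C)C(=O)[CH:1][CH2:7][C@H:6](C)N(C(=O)C1N2C(=O)[C@@H]([C@H]2S(=O)(CC=1COC(C)=O)=O)OC)C`. C6 is the radical carbon. It carries a methyl group and an amide nitrogen, and that nitrogen bears a methyl group of its own. The carbonyl of that amide stands on a ring that holds a sulfone. C1 carries the ester group, and C7 is the methylene end of the methyl acrylate.

As drawn, the step is an attack of a carbon radical on an alkene that carries an acceptor group.

I commit to the bonds. The new bond is C6-C7. C7-C1 becomes a single bond. In the product the radical carbon is C1.

What would one expect from these structures? The forecaster reasoned that the nitrogen and the methyl group made C6 a nucleophilic radical matched to the electron-poor alkene. That match should lower the barrier. The forecaster argued that the amide carbonyl and the sulfone framework weakened this donor power. The radical should also lose some stabilisation as it pyramidalises. The forecaster concluded that the step should release energy and have an early transition state. The forecaster expected the forming C6-C7 bond to be long there.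

Now the transition state. I look at the forming bond, and the optimised structure has a C6-C7 distance of 2.26 Å at the saddle point. The forecast of 2.27 Å for C6-C7 came out 0.01 Å too long. In the product I find C6-C7 measuring 1.55 Å in the path's last minimum.

Next I check the alkene bond in three pictures: C7-C1 at 1.32 Å at the start of the path, C7-C1 at 1.36 Å in the transition state and C7-C1 at 1.48 Å in the path's last minimum.

Now I need the height. The measure is gas-phase electronic energy, from the two partners' complex. Behind energies and geometries stands OrbMol v2 (a neural network potential). The climb comes out as a 14.8 kcal/mol barrier. The blind guess of 8.0 kcal/mol for the barrier ended up 6.8 kcal/mol too low. For the step as a whole, I note a reaction energy of -9.5 kcal/mol, from the first minimum to the last. The barrier starts from one conformer and arrangement of the partners, and a lower one is not ruled out. The potential approximates ωB97M-V in def2-TZVPD.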